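We put the step on the board as drawn: `C=N[C:6](C)([N:1](C=[NH2+])[NH-:3])[CH3:8]>>C=N[C:6](C)=[CH2:8].N/C=[N:1]/[NH2:3]`. Of the nitrogen atoms of the amidinium-bearing hydrazide unit, whose charge turns most negative on the way to the transition state?

The reactant is one molecule with a quaternary carbon that holds two methyl groups, a methyleneimino group and the substituted nitrogen of the hydrazide unit. As drawn, N3-H8 forms, while C8-H8 breaks and C6-N1 breaks, which leaves an alkene and a formamidine hydrazone.

For the two fragments, the alkene and the hydrazone, where the path ends, the product molecules lie side by side in one complex.

The IAO charges on the named atoms, at B3LYP-D3(BJ)/def2-SVP, in e, each at the reactant end of the path, at the transition state and at the product end: N3 -0.65, -0.45, -0.42; H8 0.16, 0.18, 0.26; C8 -0.41, -0.41, -0.30; C6 0.21, 0.16, 0.12; N1 0.06, -0.09, -0.25. N1 is the nitrogen that joins the quaternary carbon to the formamidinium carbon, and on the way to the transition state N1 has become more negative by 0.15 e: the largest such shift among the named atoms. N3 is the terminal nitrogen drawn with the formal negative charge, the direct neighbour of N1, and among the named atoms N3 has become more positive by 0.20 e on the way to the transition state, more than any other. In the drawing N1 sits next to the N3-H8 bond. Of the whole shift in charge on the named atoms about half lies before the transition state.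

Once more in the order reactant end of the path, transition state, product end, the bonds that change among the named atoms have these Wiberg orders (IAO basis, at B3LYP-D3(BJ)/def2-SVP): N3-H8 0.01, 0.33, 0.92; C8-H8 0.94, 0.60, 0.00; C6-N1 0.86, 0.31, 0.00; C6-C8 1.00, 1.22, 1.82. As drawn, the bond from N1 to the formamidinium carbon also becomes double, while that carbon's bond to the iminium nitrogen becomes single. The synchronicity at the transition state is 0.80: it is counted only over the bonds that form or break (N3-H8, C8-H8 and C6-N1), not over those that only change their order, and 1 would mean that all of them have gone through the same share of their change in bond order. H8 starts as a methyl hydrogen on C8, and the transition state has a single imaginary frequency of 569i cm-1; of the stretching of the three forming and breaking bonds in that mode N3-H8 makes up the largest share, 67%.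

For the departure of the hydrazone from C6 our calculation gives a barrier in electronic energy above the minimum at the reactant end of the path at ωB97M-V/def2-TZVP//B3LYP-D3(BJ)/def2-SVP in the gas phase that comes to 27.7 kcal/mol.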